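The bonds to be made and broken in `C=[C:4]=[C:2](C)[CH:5](N)[NH2:6]>>C=[C:4]1[C:2](C)([NH2:6])[CH:5]1N` all lie among four labelled atoms: C5-C4 forms, C2-N6 forms and C5-N6 breaks, and C2-C4 drops to a single bond. In this step, as in every member of its class, a carbon-carbon bond forms, a carbon-nitrogen bond forms, a carbon-nitrogen bond breaks and a carbon-carbon double bond becomes a single bond; the members are steps that start from one molecule, all from two public data sets and recomputed here. Of a structure only the changing bonds, and which of them have an atom in common, decide on membership; 10 non-hydrogen atoms is the largest member's size.

What is the starting molecule? It is an open-chain allene with two cumulated double bonds: a terminal methylene carbon is double-bonded to C4, and C4 is double-bonded to C2. C4 bears no substituent. C2 carries a methyl group and is joined by a single bond to C5. C5 bears one hydrogen and two amino groups, the one with N6 and another, unlabelled one.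

What is new in the product? It holds a three-membered carbon ring of C2, C4 and C5. C2 now bears the methyl group and the amino group with N6, and C5 bears its hydrogen and the unlabelled amino group. C4, now a ring atom, bears the methylene carbon outside the ring through a double bond.

What shape do the reacting atoms take on the way? At the saddle point they form a ring of four atoms.

Counted from the minimum at the reactant end of the path: electronic energies, gas phase, geometries from B3LYP-D3(BJ)/def2-SVP throughout. -2.1 kcal/mol: by so much this step's barrier moves from M06-2X/def2-TZVP, 70.6 kcal/mol, to ωB97M-V/def2-TZVP, 68.5 kcal/mol. Among the 182 steps of its class computed alike the median move is -1.1 kcal/mol; between -2.2 kcal/mol and -0.2 kcal/mol lie eight of ten: this step lies inside that span. For a next step of this class computed alike, add the class's median to its barrier at M06-2X/def2-TZVP and allow 1.1 kcal/mol either way for the barrier at ωB97M-V/def2-TZVP: the sum lay that near in eight of ten or more of the steps counted. With nothing added this step's barriers at M06-2X/def2-TZVP and at ωB97M-V/def2-TZVP lie 2.1 kcal/mol apart; adding the median gives 69.5 kcal/mol and leaves 1.0 kcal/mol: within the allowance. This step belongs to the 182 steps counted.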